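On seeing the structures, the forecaster thought of a vinyl group that would wander from nitrogen to oxygen while the nitrogen closes onto the amide carbon. The reactant `C=[CH:1][NH:6]CC(O)[C:8](N)=[O:5]` carries the vinyl carbon C1 on the amine nitrogen N6, and a chain of two carbons links N6 to the amide carbon C8. In the product `C=[CH:1][O:5][C:8]1(N)C(O)C[NH:6]1` C1 sits on O5, and C8 has become a member of a four-membered ring that also holds N6. Read off the drawings, N6-C8 forms, C1-O5 forms and N6-C1 breaks, and C8-O5 drops to a single bond.

The forecaster reasoned that such a shift across a small cycle should be geometrically awkward. It pictured C1 as partly bound to nitrogen and oxygen at once, and it expected the vinyl double bond to give the migrating carbon hardly any help. The amide carbon was thought to be a poor electrophile, since the amino group on it should feed its lone pair into the carbonyl. In the forecaster's view the lone pair on N6 would be spread into the vinyl group, so the nitrogen should be a weak nucleophile. The forecaster judged that neither the hydroxyl group nor the amino group would assist the motion. From all this it expected a very high barrier of the sort it associated with forbidden-like four-centre shifts. The forecaster also argued that the product would pay for its small ring and for the lost amide stabilisation, so the step should cost energy. It inferred that the transition state would lie toward the product side. There the new bond from C1 to oxygen should already be fairly short, and the forecaster pictured the old bond from C1 to nitrogen as considerably stretched.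

The optimised saddle point, in which the reacting atoms form a ring of four, is characterised by a single imaginary frequency of 692i cm-1. Its geometry can be taken bond by bond. For the ring-closing bond the structure has an N6-C8 distance of 1.57 Å at the transition state, to be set beside an N6-C8 distance of 1.46 Å at the product end of the path. No length was committed to for that bond. The bond from the vinyl carbon to oxygen stands at a C1-O5 distance of 1.68 Å at the transition state, against a C1-O5 distance of 1.36 Å at the product end of the path. The blind forecast of 1.90 Å for C1-O5 at the transition state came out 0.22 Å too long. The bond to be given up starts from an N6-C1 distance of 1.39 Å at the reactant end of the path and has reached an N6-C1 distance of 1.72 Å at the transition state. On this distance, the forecast of 2.00 Å for N6-C1 came out 0.28 Å too long.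

How the motion through the saddle point is shared among the bonds is a separate question. In the calculation, of the stretching of the three forming and breaking bonds in the imaginary mode, N6-C8 makes up 9%, while of the stretching of the three forming and breaking bonds in the imaginary mode, C1-O5 makes up 46%. Likewise, of the stretching of the three forming and breaking bonds in the imaginary mode, N6-C1 makes up 46%.

The electronic description needs a convention: the bond orders are of Wiberg's kind, in the IAO basis and the charges are IAO charges, at B3LYP-D3(BJ)/def2-SVP. By this count, N6-C8 has made 79% of its change in bond order at the transition state, and C1-O5 has made 56% of its change in bond order. For the breaking bond, N6-C1 has made 45% of its change in bond order. The carbonyl bond appears as C8-O5 with a bond order of 1.05. As for sequence, along the path N6-C8 changes before N6-C1, and along the path C1-O5 lags behind N6-C8. Along the path the bonds change in one stage. Over the set, the three forming and breaking bonds have made 60% of their change in bond order on average at the transition state. Regarding the place of the saddle point on the path, the blind forecast that the transition state would be late holds: this is a late transition state.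

The charges on the migrating carbon can be followed as well: the analysis has C1 with a charge of -0.02 e at the reactant end of the path and C1 with a charge of 0.11 e at the transition state. The nitrogen goes from N6 with a charge of -0.33 e at the reactant end of the path to N6 with a charge of -0.25 e at the transition state.

The energies remain, and their convention comes with them: what follows is electronic energy at ωB97M-V/def2-TZVP on geometries from B3LYP-D3(BJ)/def2-SVP in the gas phase wherever nothing else is named, with each barrier counted from the minimum at the reactant end of the path. The two ends of the path are separated by a reaction energy in electronic energy between the minima at the two ends of the path at ωB97M-V/def2-TZVP//B3LYP-D3(BJ)/def2-SVP in the gas phase that comes to 37.1 kcal/mol. Two other functionals were applied to the same geometries. One yields a barrier in electronic energy above the minimum at the reactant end of the path at B3LYP-D3(BJ)/def2-SVP in the gas phase that comes to 88.1 kcal/mol. The other yields a barrier in electronic energy above the minimum at the reactant end of the path at M06-2X/def2-TZVP//B3LYP-D3(BJ)/def2-SVP in the gas phase that comes to 86.6 kcal/mol. The reference treatment arrives at a barrier in electronic energy above the minimum at the reactant end of the path at ωB97M-V/def2-TZVP//B3LYP-D3(BJ)/def2-SVP in the gas phase that comes to 84.2 kcal/mol. The blind forecast of 52.0 kcal/mol for the barrier in electronic energy above the minimum at the reactant end of the path at ωB97M-V/def2-TZVP//B3LYP-D3(BJ)/def2-SVP in the gas phase came out 32.2 kcal/mol too low.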